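`[H]/N=[C:6](\N)[CH2:1][C:5](=[N:8]/[H])/[N:3]=N/[H]`

Question: for the shift of the amidine carbon C6 from C1 to N3 in `[H]/N=C(\N)CC(=N/[H])/N=N/[H]`, how high is the barrier, how long are the two reacting bonds at the saddle point, and where on the path does that saddle point lie?

The forecaster could see the two drawn structures, the bonds that change, the level and the medium; it could see no number of the calculation. The labelled reaction is `[H]/N=[C:6](\N)[CH2:1][C:5](=[N:8]/[H])/[N:3]=N/[H]>>[H]/N=[N+:3]([C:5](=[NH:8])[CH2-:1])\[C:6](N)=N\[H]`. In the reactant the methylene carbon C1 and the azo nitrogen N3 both sit on the central carbon C5, and C6, which carries an amino group and an imino group, is bonded to C1. In the product `[H]/N=[N+:3]([C:5]([CH2-:1])=[NH:8])\[C:6](N)=N\[H]` C6 is bonded to N3 instead. The C6-N3 bond forms and the C1-C6 bond breaks. As drawn, N3 ends with a formal positive charge and C1 with a formal negative charge, while no atom leaves and no hydrogen changes its place.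

From these structures the forecaster pictured a bridged arrangement in which C6 would straddle C1 and N3. The forecaster thought that a carbon with two nitrogen substituents would find no support in such a bridging position. It reasoned that the azo nitrogen should take up positive charge poorly, and that the negative charge left on C1 could be spread only into the neighbouring imine unit at C5. The forecaster argued that making and separating charge without a surrounding medium should be costly, so the product was expected to lie above the reactant and the barrier was expected to exceed that of ordinary shifts of this kind. The forecaster concluded that a saddle point before such a product should look like the product. The breaking bond should then be stretched a good way, and the forming bond should be close to its final length, with the breaking bond expected to be the longer of the two.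

Now the geometry of the optimised saddle point, beginning with the new bond. The optimised structure has C6-N3 measuring 1.59 Å at the transition state, against C6-N3 measuring 1.50 Å at the product end of the path. The blind forecast of 1.85 Å for C6-N3 at the transition state was 0.26 Å too long. The bond that is given up starts with C1-C6 measuring 1.52 Å at the reactant end of the path, and the saddle point shows C1-C6 measuring 2.03 Å at the transition state. On this length, the forecast of 2.15 Å for C1-C6 was 0.12 Å too long, which counts as a hit. The saddle point carries a single imaginary frequency of 402i cm-1, and of the stretching of the two forming and breaking bonds in the imaginary mode, C1-C6 makes up 89%.

How far each bond has come is a matter of bond orders; bond orders are Wiberg bond orders in the IAO basis and charges are IAO charges, at B3LYP-D3(BJ)/def2-SVP. In these terms C6-N3 stands at 80% of its change in bond order at the transition state, while C1-C6 stands at 56% of its change in bond order. Over both, the two forming and breaking bonds have made 68% of their change in bond order on average. As for the sequence, along the path C6-N3 changes before C1-C6, and along the path the bonds change in one stage. Regarding the place of the saddle point on the path, the blind forecast that the transition state would be late holds: the saddle point is late.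

The charges on the two atoms that are drawn charged in the product can be read at both places. For the nitrogen the analysis assigns -0.14 e on N3 at the reactant end of the path and 0.04 e on N3 at the transition state. The methylene carbon has -0.30 e on C1 at the reactant end of the path and -0.38 e on C1 at the transition state.

The energies come last, and their convention is this: the level is ωB97M-V/def2-TZVP//B3LYP-D3(BJ)/def2-SVP in the gas phase and the energies are given in electronic energy, unless something else is named; a barrier is counted from the minimum at the reactant end of the path. The calculation finds a reaction energy of 53.5 kcal/mol in electronic energy between the minima at the two ends of the path at ωB97M-V/def2-TZVP//B3LYP-D3(BJ)/def2-SVP in the gas phase. The climb to the saddle point has been evaluated with three functionals: on the geometries optimised at B3LYP-D3(BJ)/def2-SVP, the saddle point's and those of the minima on both sides, the barrier in electronic energy above the minimum at the reactant end of the path in the gas phase comes to 69.3 kcal/mol at B3LYP-D3(BJ)/def2-SVP, 72.0 kcal/mol at M06-2X/def2-TZVP and 73.2 kcal/mol at ωB97M-V/def2-TZVP. For the height of the barrier, the blind forecast of 58.0 kcal/mol for the barrier in electronic energy above the minimum at the reactant end of the path at ωB97M-V/def2-TZVP//B3LYP-D3(BJ)/def2-SVP in the gas phase was 15.2 kcal/mol too low.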